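Notes to self on the cyano shift in cyanoacetamide. Start from what is drawn. The reactant `N#[C:6][CH2:9][C:5](N)=[O:1]` has a methylene carbon, C9, sitting between two groups: the cyano carbon C6 on one side and the amide carbon C5 on the other. C5 carries the amino group and the carbonyl oxygen O1. The product `N#[C:6][O:1][C:5](N)=[CH2:9]` has the cyano group on O1, and C9 is now a terminal methylene end.

Bookkeeping of the bonds. C9-C6 breaks. O1-C6 forms. C5-C9 rises to a double bond and C5-O1 drops to a single bond. The nitrogen on C6 stays triply bonded on both sides of the arrow, so the cyano group travels as a unit. The reacting atoms C9, C5, O1 and C6 make a ring of four atoms at the transition state.

What would one expect from the drawing alone? The forecaster reasoned, mistakenly, that the cyano group would leave readily, when cyanide is in fact a poor leaving group. It reasoned that the fragment left over would be a cation supported by the lone pair of the amino group, which is probably mistaken too: that group sits on the middle carbon, C5, where its lone pair cannot delocalise a positive charge on C9. On that reasoning the forecaster expected C9-C6 to stretch before O1-C6 starts to close. The forecaster pictured a cleavage stage and then a recombination stage, two stages over a single saddle. For the position, the forecaster judged that the skeleton would stand midway between amide and product when C6 hangs over the middle of the three-atom unit, so it guessed a central transition state. The forecaster thought that a four-atom ring should be costly, since C6 could not bond properly to both ends at once, and it expected the barrier to be set by that.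

Conventions before any numbers: what follows is electronic energy at B3LYP-D3(BJ)/def2-SVP in the gas phase wherever nothing else is named, with each barrier counted from the minimum at the reactant end of the path. Also, bond orders are Wiberg bond orders in the IAO basis and charges are IAO charges.

Now walk the path from the reactant end. The thing to watch is where C6 stands relative to its two partners, O1 and C9. Near the start, 5% into the stretch of the path in which the bonds change, the electronic energy at B3LYP-D3(BJ)/def2-SVP in the gas phase stands at 28.4 kcal/mol above the minimum at the reactant end of the path; O1-C6 is 2.02 Å long (bond order 0.10), C9-C6 is 1.52 Å long (1.01).

Where does the top come? The calculation says that the transition state comes at 62% of the stretch of the path in which the bonds change. The climb to it comes out as an 81.5 kcal/mol barrier in electronic energy above the minimum at the reactant end of the path at B3LYP-D3(BJ)/def2-SVP in the gas phase. Single points on the same geometries give an 82.4 kcal/mol barrier in electronic energy above the minimum at the reactant end of the path at ωB97M-V/def2-TZVP//B3LYP-D3(BJ)/def2-SVP in the gas phase. On the height: the blind forecast of 52.0 kcal/mol for the barrier in electronic energy above the minimum at the reactant end of the path at B3LYP-D3(BJ)/def2-SVP in the gas phase came out 29.5 kcal/mol too low.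

On the position of the saddle: the blind forecast that the transition state would be central does not hold: judged by how far the bond changes have come, the transition state is late.

Next, look past the top, again at the two distances from C6. On the product side, 76% into the stretch of the path in which the bonds change, the electronic energy at B3LYP-D3(BJ)/def2-SVP in the gas phase stands at 77.0 kcal/mol above the minimum at the reactant end of the path; O1-C6 is 1.40 Å long (bond order 0.94), C9-C6 is 2.05 Å long (0.27).

How do the two bonds to C6 pace themselves? The calculation finds that O1-C6 reaches half of its change at 49% of the stretch of the path in which the bonds change, and that C9-C6 reaches half of its change at 60% of that stretch. On the sequence: the blind forecast that C9-C6 would change before O1-C6 along the path has the numbers leaning against it: they put O1-C6 ahead, though not by enough on every measure for a firm call.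

Last question for these notes, the number of stages: the forecast that the path would run in two stages does not hold: along the path the bonds change in one stage.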